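The question: which bonds change in the step `O=C[C@@H:5]1[CH:9]=[CH:2][O:1]1>>O=C/[CH:5]=[CH:9]/[CH:2]=[O:1]`, and how high is its barrier? In the reactant `O=C[C@@H:5]1[CH:9]=[CH:2][O:1]1`, C5 is a stereocentre bearing one hydrogen and an aldehyde group, and it is bonded to O1 and C9 in a four-membered ring. C9 and C2 each carry one hydrogen and share the double bond of that ring, and C2 is bonded to O1. The step drawn here, read from left to right, is a four-electron ring opening of a 2H-oxete. The product `O=C/[CH:5]=[CH:9]/[CH:2]=[O:1]` is an open-chain dialdehyde with four carbons in its chain. O1-C5 breaks, and O1 becomes the oxygen of an aldehyde group at C2. O1-C2 rises to a double bond, C2-C9 drops to a single bond, and C9-C5 rises to a double bond. The two aldehyde groups stand trans across C9-C5 as drawn. A solvent model enters by single points alone, on the geometries optimised in the gas phase; the level is B3LYP-D3(BJ)/def2-SVP throughout, and the kind of energy is electronic; barriers are heights above the reactant at its lowest located minimum. For this step the calculation gives a barrier of 27.0 kcal/mol in the gas phase and of 26.7 kcal/mol in a conductor-like polarizable continuum model of toluene: the change of medium shifts the barrier by -0.3 kcal/mol. In the class as counted, 318 steps, a median shift of -0.9 kcal/mol is found, and a span of -1.3 kcal/mol to -0.4 kcal/mol for eight of ten; this step is one of the counted; it lies above that span. As for a further step of this class, its barrier in the gas phase less 0.9 kcal/mol stands for the one in the conductor-like model of toluene; the margin on that is 0.5 kcal/mol (so far does the span reach from its median); the margin is on the shift alone, not on how true the continuum model is; at 0.5 kcal/mol the margin is over half of the median's 0.9 kcal/mol: the rule says which way the barrier shifts rather than how far. Worked through for this step, 27.0 kcal/mol less 0.9 kcal/mol equals 26.1 kcal/mol, beside 26.7 kcal/mol computed in the conductor-like model of toluene, and that leaves 0.6 kcal/mol, outside the margin; with nothing taken off the gap would be 0.3 kcal/mol: on this step the rule does worse than leaving the barrier as it is.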